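Which bonds have to be made and which broken in `c1(c([CH:3]=[O:1])cc2ccccc2n1CC#Cc1c(Cl)cccc1)=O.CC1S[C:5]N(C)C=1C.CO>>c1cccc(c1C#CCn1c2ccccc2cc([C@@H:3]([O-:1])[c:5]2[n+](c(C)c(C)s2)C)c1=O)Cl.CO`? C3-C5 forms, joining the aldehyde carbon C3 to the carbene carbon C5. No bond is drawn as breaking, but O1-C3 drops to a single bond, and O1 carries a formal negative charge in the product. The step is an addition of an N-heterocyclic carbene to an aldehyde, with methanol beside the oxygen. Methanol stands unchanged on both sides of the arrow.

What sits on the reacting atoms? C3 bears O1, a hydrogen and a carbon of a six-membered ring, and that ring carbon is bonded to the ring carbonyl group. C5 stands between sulfur and a nitrogen bearing a methyl group, in a five-membered ring, and in the product that nitrogen carries a formal positive charge. The substrate's ring nitrogen bears a chain with a carbon-carbon triple bond and a chlorophenyl ring, and no atom of that chain is a labelled reacting atom.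

The drawing alone cannot settle what the saddle point looks like. How close are C3 and C5 there? The optimised structure shows C3-C5 at 2.11 Å in the transition structure, against C3-C5 at 1.53 Å at the path's end. How much bonding does that distance carry, and what has become of O1-C3? Here, GFN2-xTB gave the Wiberg bond orders. The calculation assigns a C3-C5 bond order of 0.36 at the transition state, beside an O1-C3 bond order of 1.58.

What is the barrier, then? OrbMol v2 (a neural network potential) yielded both geometries and energies. The potential stands in for ωB97M-V with def2-TZVPD. Each electronic energy holds a correction from a small network taught on similar steps at the potential's target DFT level. The scale is gas-phase electronic energy, from the reactant-side minimum; in that minimum the molecules lie together as a single complex. The step has a 3.0 kcal/mol barrier. And where does it finish? Its energy balance is a -9.3 kcal/mol reaction energy from one end of the path to the other, where the products stay together as one complex. Only one starting arrangement and conformer of the partners was followed. Not drawn is a hydrogen bond at all three points, from a hydroxyl hydrogen of the methanol to O1.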